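Notes to self on one step, starting from the drawing: `n1c(c(-c2csc(n2)Nc2c(CC)cccc2)sc1NC(c1ccc(-[c:10]2[n:2][n:11][c:1]([n:4][n:7]2)C)cc1)=O)C.C1[CH:3]=[CH:9]C1>>c1sc(Nc2c(CC)cccc2)nc1-c1c(nc(s1)NC(=O)c1ccc([C@@:10]23[C@@H:9]4CC[C@@H:3]4[C@@:1](C)([N:11]=[N:2]2)[N:4]=[N:7]3)cc1)C`. The substrate carries a six-membered ring with four nitrogens and two carbons. In that ring, C1 bears a methyl group and C10 bears a benzene ring, which links through an amide to a thiazole. The ring runs C10, N7, N4, C1, N11, N2 and closes back on C10. The cyclobutene is a four-membered ring with one double bond. That double bond joins C3 and C9. C10-C9 and C1-C3 are the bonds that form, so the cyclobutene bridges C10 and C1. In the product C9-C3 is a single bond, N7-N4 and N11-N2 are drawn as double bonds, and C10 and C1 carry only single bonds.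

As drawn, the step is a cycloaddition of an alkene to a tetrazine, as far as the bicycle that still holds nitrogen.

The forecaster saw the structures, the changing bonds, the method and what was asked, and no number. The forecaster judged that the cyclobutene should react more readily than an ordinary alkene. The forecaster thought the tetrazine only moderately activated. It reasoned that the methyl group on C1 would donate slightly. It expected the amide on the aryl side to withdraw only mildly. The thiazoles and the ethylphenyl amine were thought to be too remote to matter much. The forecaster inferred a value for the barrier from these points.

For the two forming bonds, the forecaster reasoned that the tetrazine carbons would be alike enough to keep the lengths close. The forecaster argued that C10 would have to give up conjugation with the aryl ring as it pyramidalised. It also pictured the small methyl group on C1 as the easier neighbour. The forecaster concluded that C1-C3 should be the shorter bond at the saddle point.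

The energies and structures were produced by a neural network potential named OrbMol v2. The potential was built to copy ωB97M-V with def2-TZVPD. A small network taught on related steps at the potential's target DFT level corrected geometries and energies alike. Gas-phase electronic energy is meant, measured from the partners' complex.

The computation shows a barrier that comes to 14.4 kcal/mol. The blind guess of 16.0 kcal/mol for the barrier was 1.6 kcal/mol too high. Next comes a reaction energy of -23.4 kcal/mol from one end of the path to the other. One arrangement and conformer of the partners was followed, and a lower one is not ruled out.

Now the saddle point itself. GFN2-xTB provided the Wiberg bond orders and the charges. The new bonds carry a bond order of 0.27 for C10-C9 at the transition state and a bond order of 0.31 for C1-C3. The double bond of the cyclobutene stands at a bond order of 1.53 for C9-C3. On the aryl side of the tetrazine ring the computed values are a bond order of 1.24 for C10-N7 and a bond order of 1.23 for C10-N2. On the methyl side they are a bond order of 1.23 for N4-C1 and a bond order of 1.23 for C1-N11. Between the nitrogens the calculation shows a bond order of 1.53 for N7-N4 and a bond order of 1.54 for N11-N2.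

Between the partners, the cyclobutene has given up electron density at the saddle point, and the substrate has taken up electron density at the transition state.

Now the lengths. The finished bonds come out as C10-C9 at 1.55 Å at the path's end and C1-C3 at 1.54 Å at the end of the path. The optimised saddle structure has C10-C9 of length 2.19 Å at the saddle. The guess of 2.28 Å for C10-C9 lay 0.09 Å too long. Across the ring, the computed structure shows a C1-C3 length of 2.12 Å at the transition state. The guess of 2.22 Å for C1-C3 lay 0.10 Å too long.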